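`Clc1ccc([C:7](CCCN2CCCc3ccccc32)=[O:3])cc1.[FeH2:9]<-1<-2(<-[C-]#[O+])<-[P:2](C(C)C)(C(C)C)CC[NH:4]1CC[P:5]2(C(C)C)C(C)C`

Hydrides H9a and H9b sit on the iron centre Fe9, and the step to be discussed is this one: `Clc1ccc([C:7](CCCN2CCCc3ccccc32)=[O:3])cc1.[FeH2:9]<-1<-2(<-[C-]#[O+])<-[P:2](C(C)C)(C(C)C)CC[NH:4]1CC[P:5]2(C(C)C)C(C)C>>[FeH+:9]<-1<-2(<-[C-]#[O+])<-[P:5](CC[NH:4]2CC[P:2]1(C(C)C)C(C)C)(C(C)C)C(C)C.Clc1ccc([C@@H:7](CCCN2CCCc3ccccc32)[O-:3])cc1`. The ligands on Fe9 at the start include carbon monoxide and an amine pincer with two diisopropylphosphino arms. Ethane bridges join N4 to P2 and to P5, and each bridge forms a ring with Fe9. Energies and structures rest on OrbMol v2, a neural network potential. The complex was taken as a singlet throughout. The change drawn is a hydride transfer from iron to a carbonyl carbon, which gives an ion pair. As drawn, C7-H9a forms while Fe9-H9a breaks. The partner is a ketone in which O3 sits on C7, with a chlorinated benzene ring on that carbon and a chain ending at the nitrogen of a fused ring system. In the drawing, N4-H4 and Fe9-H9b appear on both sides of the step. On the product side, Fe9 carries a positive charge and O3 a negative charge, while C7 bears the former H9a, O3, the aryl ring and the chain.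

A full answer then asks what the drawing leaves open. How far does H9a stand from Fe9 and from C7 at the top? Has O3 met H4 by then? What holds the partners together at the end? Does H9a keep any contact with Fe9 there? How much energy does the passage cost?

The geometry answers these in turn. At the start the two molecules make up a single complex. Bond lengths at the start and the end are left out, as too few were checked. C7-H9a is 1.66 Å at the top, and Fe9-H9a is 1.64 Å at the top. O3···H4 is 1.94 Å at the top, and at the top N4-H4 reads 1.03 Å. At the top O3-C7 stands at 1.25 Å. Fe9-H9b is 1.54 Å at the top. Fe9-N4 is 2.07 Å at the top. Fe9-P5 measures 2.21 Å at the top, and at the top Fe9-P2 stands at 2.20 Å. The step ends at an ion pair, in which O3 is held by H4 on N4. At the end H9a still bridges to Fe9, though the drawing shows no bond.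

The energies come last. OrbMol v2 was fitted to ωB97M-V/def2-TZVPD, and a small network trained at that level on similar steps corrected the electronic energies. Zero-point energy is missing from the electronic energies, while a hydrogen moves in this step. Barriers count from the starting minimum, as gas-phase electronic energy. The path crosses a saddle point 4.4 kcal/mol above the start. The barrier is counted from a single arrangement and conformer of the partners, and a lower one may exist. The end lies at -0.5 kcal/mol against the start, which counts as level. Just this one step of the cycle was computed.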